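What number is "the barrier" of the step `c1ccc(c2c1[nH]cn2)C(=O)N[C@H]1C[N:6](C)CC[C@@H]1CC.C[CH2:4][Br:5]>>CC[C@H]1CC[N@+:6](C)([CH2:4]C)C[C@@H]1NC(=O)c1cccc2[nH]cnc12.[Br-:5]`?

Two bonds change: N6-C4 forms and C4-Br5 breaks. N6 is the nitrogen of the six-membered ring and carries a methyl group; C4 is the methylene carbon of the bromoethane. In the product N6 bears four carbon substituents and a positive formal charge, and Br5 stands alone as bromide. The step is a displacement of halide from an alkyl halide by a tertiary amine.

One saddle point lies between these two sides, and its height can be quoted as several numbers. Which kind of energy does a number carry? From which zero is it counted?

Throughout, barriers start from the separated molecules, in gas-phase electronic energy, if nothing else is said. Behind the coordinates and energies stands a neural network potential, OrbMol v2. With that convention the calculation gives the step a barrier of 14.7 kcal/mol above the isolated molecules, in electronic energy. The path was followed from one starting conformer.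

Electronic energy is the bare kind. What does free energy make of the same saddle point? In the treatment of low modes after Grimme, the entropy of each vibration lies between that of a harmonic oscillator and that of a free rotor, a softer vibration lying nearer the rotor, while zero-point energy and enthalpy stay harmonic. In free energy (1 atm, 298 K, Grimme's treatment of low modes), the barrier from the isolated molecules stands 15.5 kcal/mol higher than in electronic energy. In the calculation the step then has a barrier of 30.2 kcal/mol above the separated molecules, in free energy.

From where is the barrier counted? Two molecules offer two zeros: the separated pair, and the pair held together in one minimum. Taking the second zero, the computed step has a barrier of 24.7 kcal/mol above the two partners' complex, in electronic energy. From the complex of the two partners the electronic barrier is 10.0 kcal/mol higher than from the isolated molecules. In free energy the second zero carries a barrier of 26.7 kcal/mol above the partners' complex, in free energy. The potential approximates ωB97M-V in def2-TZVPD.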